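The forecaster could see the structures, the bonds that change and the setting of the calculation, and it could see no number from that calculation. The reaction as drawn is `COc1c[c:1](C(=O)N/N=C/c2cccc(-c3cccc(C(=O)O)c3)n2)[cH:6][c:9](OC)c1OC.[CH3:3]>>COC1=C[C:1](C(=O)N/N=C/c2cccc(-c3cccc(C(=O)O)c3)n2)[C@@H:6]([CH3:3])[C:9](OC)=C1OC`.

In kind, the step is an attack of a small carbon radical at a ring carbon of a six-membered aromatic ring.

What do the structures show? In the substrate, C6 is a ring carbon with one hydrogen, set between C1, which bears the carbonyl of the side chain, and C9, which bears a methoxy group. The bond C6-C3 forms to the methyl radical. In the product, C6 carries both the hydrogen and the methyl group, and the ring bonds C6-C1 and C9-C6 are drawn single.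

What should the barrier depend on? The forecaster reasoned that the ring would give up its special stability while a strong new carbon-carbon bond would repay it. It reasoned that attack at C6 would put spin on C1, on C9 and on the carbon para to C6. It expected the spin at C1 to be the main help because the carbonyl group should delocalise it, and this should bring the barrier below that of an unactivated arene. The methoxy groups should add a small stabilisation, yet they should also enrich the ring against a mildly nucleophilic radical. The forecaster judged that the carbonyl effect should outweigh such penalties by a slight margin.

What should the transition state look like? The forecaster expected an early transition state with a long C6-C3 bond and a ring slightly puckered at C6. It reasoned that a slightly more favourable addition should put this distance marginally beyond the value for benzene.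

Now the calculation. Both geometries and energies were computed with OrbMol v2 (a neural network potential). Throughout, counting starts at the separate molecules, in gas-phase electronic energy.

How high does the barrier lie? The computation yields a barrier of 7.9 kcal/mol. The blind forecast of 7.0 kcal/mol for the barrier turned out 0.9 kcal/mol too low. A single initial conformer lies behind the barrier.

What separates the two sides of the step? Here the answer is a -17.8 kcal/mol reaction energy, between the isolated, relaxed molecules of the two sides.

How do the ring bonds at C6 compare across the three structures? The comparison opens with C6-C1 of length 1.39 Å at the reactant end and a C9-C6 distance of 1.39 Å at the reactant end of the path. Then come a C6-C1 distance of 1.42 Å in the transition state and a C9-C6 distance of 1.42 Å at the transition state. The optimised product has C6-C1 of length 1.51 Å at the path's end and a C9-C6 distance of 1.50 Å at the path's product end.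

The new bond remains. The computation gives C6-C3 at 1.55 Å at the path's end and a C6-C3 distance of 2.19 Å at the transition state. The guess of 2.29 Å for C6-C3 turned out 0.10 Å too long. The potential was fitted to ωB97M-V/def2-TZVPD. The energy of the separated reactants was raised by four tenths of a kcal/mol, to match DFT on related steps.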